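`COC(=O)C[N+:4](=[CH2:1])[O-:6].COC(OC)[C:7]#[CH:8]`

Question: what happens to the barrier of the cycloaddition of a nitrone to an alkyne when the (methoxycarbonyl)methyl group on N4 is exchanged for a cyclopropyl group?

In `COC(=O)C[N+:4](=[CH2:1])[O-:6]` the ester-bearing chain stands on N4, which carries a formal positive charge. N4 is also bonded to O6, with its formal negative charge, and doubly bonded to C1, a methylene end. The other member, `C1CC1[N+:4](=[CH2:1])[O-:6]`, has a three-membered ring bonded to N4 in place of that chain. The partner in both reactions is `COC(OC)[C:7]#[CH:8]`, with the dimethoxymethyl group on C7 and a hydrogen on C8. The reaction as drawn is `COC(=O)C[N+:4](=[CH2:1])[O-:6].COC(OC)[C:7]#[CH:8]>>COC(=O)C[N:4]1[CH2:1][C:7](C(OC)OC)=[CH:8][O:6]1`. Two bonds form, C1-C7 and O6-C8, and a ring closes through N4. N4 gains no bond, yet it is joined to both C1 and O6. The changed group therefore sits next to two atoms that gain a bond.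

The forecaster reasoned that the ester would act through the methylene as an inductive acceptor and lower the occupied frontier orbital of the nitrone. It reasoned that the cyclopropyl ring would act as a donor and raise that orbital. The forecaster expected the filled nitrone orbital and the empty alkyne orbital to govern the cycloaddition. A donor on nitrogen should narrow that gap and lower the barrier, while an acceptor should widen it and raise the barrier. The forecaster concluded that the cyclopropyl nitrone would have the lower barrier by a small margin.

Unless the sentence names something else, read every energy as electronic energy at ωB97M-V/def2-TZVP on geometries from B3LYP-D3(BJ)/def2-SVP in the gas phase and every barrier as measured from the separated molecules. Now the ordering of the two members: the blind forecast that the cyclopropyl member would have the lower barrier does not hold: the barrier in electronic energy above the separated molecules at ωB97M-V/def2-TZVP//B3LYP-D3(BJ)/def2-SVP in the gas phase for the cyclopropyl member, 13.0 kcal/mol, is higher than that for the (methoxycarbonyl)methyl member, 7.9 kcal/mol. The blind forecast of 1.3 kcal/mol for the gap by which the cyclopropyl member would lie below the other, both barriers taken in electronic energy above the separated molecules at ωB97M-V/def2-TZVP//B3LYP-D3(BJ)/def2-SVP in the gas phase, came out 6.4 kcal/mol too large. Read from one member to the other, the barrier in electronic energy above the separated molecules at ωB97M-V/def2-TZVP//B3LYP-D3(BJ)/def2-SVP in the gas phase of the cyclopropyl member lies 5.1 kcal/mol above that of the (methoxycarbonyl)methyl member.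

Each transition state has the reacting atoms in a ring of five atoms. Bond orders are Wiberg bond orders in the IAO basis, at B3LYP-D3(BJ)/def2-SVP. The optimised structures show 2.21 Å for C1-C7 and 2.14 Å for O6-C8 at the transition state of the (methoxycarbonyl)methyl member, beside 2.20 Å for C1-C7 and 2.10 Å for O6-C8 at the transition state of the cyclopropyl member. The two members are about the same in the C1-C7 distance, the share of its change in bond order that C1-C7 has made and the share of its change in bond order that O6-C8 has made, all at the transition state. Turning to the bond at O6, O6-C8 at the transition state of the cyclopropyl member, 2.10 Å, is shorter than that bond at the transition state of the (methoxycarbonyl)methyl member, 2.14 Å. Within each member, at the transition state of the (methoxycarbonyl)methyl member, C1-C7 and O6-C8 are about equally far along. Likewise, at the transition state of the cyclopropyl member, C1-C7 and O6-C8 are about equally far along. On the position along the path, the transition state is early in both members.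

The step ends in the ring products `COC(=O)CN1CC(C(OC)OC)=CO1` and `COC(OC)C1=CON(C2CC2)C1`, and the reaction energy in electronic energy between the separate, relaxed molecules of the two sides at ωB97M-V/def2-TZVP//B3LYP-D3(BJ)/def2-SVP in the gas phase for the cyclopropyl member, -53.5 kcal/mol, is higher than that for the (methoxycarbonyl)methyl member, -57.7 kcal/mol. For comparison, the barrier in electronic energy above the separated molecules at B3LYP-D3(BJ)/def2-SVP in the gas phase for the (methoxycarbonyl)methyl member, 1.7 kcal/mol, is lower than that for the cyclopropyl member, 7.6 kcal/mol.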